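Start with what hangs on the ring. The starting material `CO[C@@H:6]1[C:3](=O)[CH:8]=[C:2]1c1ccc(C(C)=O)cc1` is a four-membered carbon ring with a ketone and one carbon-carbon double bond in it. C6 carries a methoxy group and one hydrogen, and it is the one stereocentre in the molecule. Its neighbour C3 is the ketone carbon, with the carbonyl oxygen as its only group outside the ring. C3 is also bonded to C8, which carries one hydrogen. C8 is double-bonded to C2, and C2 carries the aryl group, a phenyl ring with an acetyl group in the para position. C2 is bonded back to C6, which completes the ring. The methoxy carbon therefore has the ketone carbon on one side and the aryl carbon on the other.

The whole change, with the reacting atoms labelled, is `CO[C@@H:6]1[C:3](=O)[CH:8]=[C:2]1c1ccc(C(C)=O)cc1>>CO/[CH:6]=[C:2](\c1ccc(C(C)=O)cc1)[CH:8]=[C:3]=O`. The ring opens at C3-C6: that bond breaks, C2-C6 rises to a double bond, C8-C2 drops to a single bond and C3-C8 rises to a double bond. No new link between atoms appears; the double bonds simply shift along the carbon chain.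

The product `CO/[CH:6]=[C:2](/[CH:8]=[C:3]=O)c1ccc(C(C)=O)cc1` is an open-chain ketene, with the four former ring carbons now running C6, C2, C8, C3. The methoxy group stays on C6, which keeps its hydrogen and sits at the end of the chain as an alkene carbon. C6 is no longer a stereocentre. The aryl group stays on C2, an inner carbon of the chain, and the acetyl group on its phenyl ring comes through as drawn. C8 keeps its hydrogen. C3 keeps its oxygen, and C8, C3 and that oxygen make up the ketene unit at the other end of the chain.

As drawn, this reaction is an electrocyclic ring opening of a cyclobutenone to a vinylketene; a card of that class is counted over 45 such reactions that we have computed ourselves, each with a path that joins its two ends; all of them are computed here along the path that forms the new stereogenic double bond in the (Z) form, start from a cyclobutenone with a group at position 4, and have an aryl or hetaryl group as their varied group; the same holds of this reaction, which is not one of them. A barrier counts from the minimum at the reactant end of the path; all energies are electronic, at ωB97M-V/def2-TZVP//B3LYP-D3(BJ)/def2-SVP in the gas phase. On the card the middle eight tenths of the barriers run from 21.7 kcal/mol to 32.7 kcal/mol, around a median of 26.0 kcal/mol: that median is the estimate for this reaction. The card's test on itself: each member is left out in turn and given the median of the others; the mean absolute error is 3.2 kcal/mol, and 42% of the estimates lie within two kcal/mol. This reaction's barrier from the calculation itself is 25.5 kcal/mol. Against the card's middle eight tenths this barrier lies inside the span. The estimate came out 0.5 kcal/mol too high, a miss smaller than the card's mean error of 3.2 kcal/mol. At the saddle point, for C3-C6 eight of ten of the card's reactions have 2.09 Å to 2.17 Å; their median, the estimate, is 2.13 Å, and the calculation gives 2.08 Å, 0.05 Å from it. By how far its bonds have changed, this is a central transition state.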